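`c1cc([C@H:9]([CH:4]=[CH2:8])[O:2][C:7]#[N:3])ccn1`

Start with the ring of atoms in which the bonds change. At the saddle point of this step the reacting atoms form a ring of six atoms: O2, C7, N3, C8, C4 and C9, and from C9 back to O2. Where do those atoms sit in the structures? Take the reaction as drawn: `c1cc([C@H:9]([CH:4]=[CH2:8])[O:2][C:7]#[N:3])ccn1>>c1cc(/[CH:9]=[CH:4]/[CH2:8][N:3]=[C:7]=[O:2])ccn1`. The step drawn here, read from left to right, is a [3,3]-sigmatropic rearrangement of an allylic cyanate or thiocyanate to an isocyanate or isothiocyanate.

Now read the left side with me. The reactant is `[CH2:8]=[CH:4][C@H:9]([O:2][C:7]#[N:3])c1ccncc1`. What do you see at C9? This carbon is a stereocentre, and it bears four different things: one hydrogen, the oxygen O2, the vinyl group made of C4 and C8, and a pyridine ring. That pyridine is a six-membered ring with one nitrogen, joined to C9 through the ring carbon opposite that nitrogen. O2 links C9 to C7, and C7 has a triple bond to N3, so the cyano group sits on oxygen. C4 bears one hydrogen, and C8 is the methylene end of the vinyl group.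

And the right side? The product is `[O:2]=[C:7]=[N:3][CH2:8]/[CH:4]=[CH:9]/c1ccncc1`. The chain runs from the pyridine ring through C9 and C4 to C8, and C8 bears N3, which stands in the isocyanate group with C7 and O2. The double bond between C9 and C4 is drawn trans, with the pyridine ring on C9 and the methylene carbon C8 on C4. C9 is a stereocentre in the reactant alone.

So what has to happen between the two structures? One bond forms and one breaks: N3-C8 forms, and O2-C9 breaks. The other links change their order: C7-O2 rises to a double bond, C9-C4 rises to a double bond, N3-C7 drops to a double bond, and C4-C8 drops to a single bond. Count them, and you have all six links of that ring. What stands at the reacting atoms beyond these bonds? The pyridine ring sits on C9, the carbon whose bond to O2 breaks, and C8, where the new bond to N3 forms, bears two hydrogens and C4.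

How far have these changes come at the saddle point?

A bond's progress is the share made of its change in Wiberg bond order from end to end of the path; the energies, electronic, in the gas phase, at B3LYP-D3(BJ)/def2-SVP, count from the minimum at the reactant end of the path. 10.6 kcal/mol up to the saddle point, -34.9 kcal/mol from end to end of the path. At the saddle point N3-C8 measures 2.63 Å (bond order 0.12) and O2-C9 measures 1.98 Å (bond order 0.37). There the two forming and breaking bonds have come 34% of their way on the mean; in its class, 162 steps computed alike, the median is 38% and eight of ten lie between 34% and 41%: this step lies at the lower edge of that span, within a point of its end. Cut in two at their median reaction energy, -29.8 kcal/mol, these steps part so: the more downhill half has its saddle points at a median of 36%, the other half at 40%: in this class the bonds have come less far at the saddle points of the more downhill steps; this step is of the more downhill half. Taken class by class, 87 classes computed alike: the classes' saddle points lie at a median of 27% in the third with the most downhill median reaction energies (-107.9 kcal/mol to -31.5 kcal/mol), 39% in the middle third, 51% in the third at the uphill end (-9.5 kcal/mol to +39.7 kcal/mol); this step's class, at -29.8 kcal/mol, belongs to the middle third; for related steps textbooks know this direction, the more downhill the earlier the saddle point, as the Hammond postulate. On a next step of this step's class allow for 4 points to either side of the class's median: eight of ten or more of its steps lie within that; less far the more downhill that next step is. With the geometries unchanged, a better level, ωB97M-V/def2-TZVP, gives this step a barrier of 16.1 kcal/mol and a reaction energy of -29.0 kcal/mol. At ωB97M-V/def2-TZVP the median reaction energy for this step's class would be about -24 kcal/mol in place of -29.8 kcal/mol.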